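`C[C:8](C)=[N+:6]=[N-:5].c1coc([C:9]#[N:4])n1`

What happens to this ring closure when the propyl group on C9 is swapped for an oxazol-2-yl group?

Let us begin with what stays the same. In both reactions the diazo compound `C[C:8](C)=[N+:6]=[N-:5]` meets a cyano group, and its carbon C8, with the two methyl groups, and its end nitrogen N5 are the atoms that reach out to that group. For the oxazol-2-yl partner the reaction is drawn as `C[C:8](C)=[N+:6]=[N-:5].c1coc([C:9]#[N:4])n1>>C[C:8]1(C)[N:6]=[N:5][N:4]=[C:9]1c1ncco1`. Two bonds form, C8-C9 and N5-N4, while C8-N6 drops to a single bond and C9-N4 drops to a double bond. In both members the reacting atoms form a ring of five atoms at the transition state.

Now the one difference. The two cyano partners are `CCC[C:9]#[N:4]` and `[N:4]#[C:9]c1ncco1`. One carries a chain of three carbons on C9; the other carries a five-membered ring holding oxygen and nitrogen, joined to C9 through the carbon between those two atoms. C9 is itself an atom that takes on a new bond, so the change sits directly on a reacting atom.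

That leaves three questions for us. How high is each barrier? What does each transition state look like? Where does each reaction end?

Take the barrier to begin with. Unless something else is named, barriers are counted from the separated molecules and given in electronic energy, in the gas phase, at ωB97M-V/def2-TZVP//B3LYP-D3(BJ)/def2-SVP. Going from the propyl member to the oxazol-2-yl member lowers the barrier in electronic energy above the separated molecules at ωB97M-V/def2-TZVP//B3LYP-D3(BJ)/def2-SVP in the gas phase by 9.9 kcal/mol, from 19.3 kcal/mol to 9.4 kcal/mol.

Next, the transition states. Charges are IAO charges and bond orders are Wiberg bond orders in the IAO basis, at B3LYP-D3(BJ)/def2-SVP. The transition state is early in both members. The group stands on C9, and the new bond at that atom is C8-C9. Which of the two new bonds has come further in the oxazol-2-yl member? At the transition state of the oxazol-2-yl member, C8-C9 is further along than N5-N4. Now set the two members side by side: the two members are about the same in the mean share of their change in bond order that the two forming bonds have made, the charge on C8, the charge on N5 and the synchronicity, all at the transition state.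

What remains to look at are the two ends of the cyano group, C9 and N4. At the carbon end, the charge on C9 at the transition state of the oxazol-2-yl member, 0.04 e, is more negative than that at the transition state of the propyl member, 0.07 e. At the nitrogen end, the charge on N4 at the transition state of the oxazol-2-yl member, -0.28 e, is more positive than that at the transition state of the propyl member, -0.32 e.

Then the end of the step. The products are `CC1(C)N=NN=C1c1ncco1` and `CCCC1=NN=NC1(C)C`, each with the new five-membered ring in place. For these two, the reaction energy in electronic energy between the separate, relaxed molecules of the two sides at ωB97M-V/def2-TZVP//B3LYP-D3(BJ)/def2-SVP in the gas phase for the oxazol-2-yl member, -27.1 kcal/mol, is lower than that for the propyl member, -18.1 kcal/mol.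

One further pair of barriers belongs beside the first pair, and you can compare them yourself: the barrier in electronic energy above the separated molecules at B3LYP-D3(BJ)/def2-SVP in the gas phase for the oxazol-2-yl member, 6.4 kcal/mol, is lower than that for the propyl member, 16.3 kcal/mol.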